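`CC(=O)[N-:2][N+:4](C)=[CH2:7].COC(=O)O[CH:6]=[CH2:9]`

Which bonds does the step below make and lose, and what figure does the calculation attach to it? An acetyl group sits on N2, a methyl group on N4 and a methoxycarbonyloxy group on C6, in the reaction `CC(=O)[N-:2][N+:4](C)=[CH2:7].COC(=O)O[CH:6]=[CH2:9]>>COC(=O)O[C@H:6]1[N:2](C(C)=O)[N:4](C)[CH2:7][CH2:9]1`. The step drawn here, read from left to right, is a 1,3-dipolar cycloaddition of an azomethine imine to an alkene. The left side holds two molecules. One of them, `[CH2:7]=[N+:4](C)[N-:2]C(C)=O`, is the azomethine imine: N2 bears the formal negative charge, N4 bears the formal positive charge, and N4 is doubly bonded to the methylene carbon C7. The other, `[CH2:9]=[CH:6]OC(=O)OC`, is the alkene: C6 bears one hydrogen and is doubly bonded to the methylene carbon C9. The right side holds one neutral molecule, `COC(=O)O[C@@H:6]1[CH2:9][CH2:7][N:4](C)[N:2]1C(C)=O`, with a saturated five-membered ring of C6, N2, N4, C7 and C9. Two bonds are new there: C7-C9 forms between the two methylene carbons, and N2-C6 forms between the acetyl-bearing nitrogen and the oxygen-bearing carbon. C7-N4 drops to a single bond, and C9-C6 drops to a single bond. C6 is now a stereocentre, drawn with one configuration, and its ring neighbours are N2 and C9. The energies are electronic, in the gas phase; one set of geometries, optimised at B3LYP-D3(BJ)/def2-SVP, serves both levels; reaction energies are differences between the separate, relaxed molecules of the two sides. This step's reaction energy reads -49.5 kcal/mol at B3LYP-D3(BJ)/def2-SVP and -40.7 kcal/mol at B3LYP-D3(BJ)/def2-TZVP, a shift of +8.8 kcal/mol. For this class (238 counted steps), the shift has a median of +8.8 kcal/mol, eight of ten from +8.0 kcal/mol to +10.1 kcal/mol; this step, one of those counted, lies inside that span. On a further step of the class, its reaction energy at B3LYP-D3(BJ)/def2-SVP plus 8.8 kcal/mol stands for the one at B3LYP-D3(BJ)/def2-TZVP, usually to within 1.3 kcal/mol (how far that span reaches from its median); such a margin covers the move from one level to the other and says nothing of the error left at the second. Worked on this step, -49.5 kcal/mol plus 8.8 kcal/mol makes -40.7 kcal/mol: the value at B3LYP-D3(BJ)/def2-TZVP, to the tenth.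

How often such an estimate holds was counted on some computed cases of the class; for further cases it may hold less often.

With the geometries unchanged, a better level, ωB97M-V/def2-TZVP, gives this step a reaction energy of -51.5 kcal/mol.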